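A: Start from the drawing: `NC(=O)[c:5]1[cH:10][cH:2][cH:11][c:7]([O:12][CH2:4][CH:8]=[CH2:3])[cH:13]1`. A benzene ring carries an allyl ether at C7 through O12 and a carboxamide at C5. C13 lies between C5 and C7. On the other side of C7 stands C11, which bears a hydrogen.

B: And the allyl chain?

A: O12 is bonded to the methylene C4, then comes C8, then the terminal methylene C3. The chain has no further groups.

B: Which bonds must change to reach `NC(=O)[C:5]1=[CH:13][C:7](=[O:12])[C@H:11]([CH2:3][CH:8]=[CH2:4])[CH:2]=[CH:10]1`?

A: C11-C3 forms and O12-C4 breaks. C7-O12 rises to a double bond, and C4-C8 rises to a double bond. C8-C3 drops to a single bond. The six atoms O12, C4, C8, C3, C11 and C7 make the ring at the transition state, a chair. C11 ends up with four single bonds, and the carbon ring is drawn as a dienone.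

B: What would one say from the structures alone?

A: The forecaster reasoned that this is a sigmatropic shift running through one transition state, so a single stage was expected. It reasoned that bond breaking runs ahead of bond making in rearrangements of this type, so the carbon-oxygen bond should change before the new carbon-carbon bond. The forecaster thought that the saddle point would be central.

B: And the height?

A: The forecaster argued that the ring pays a penalty on the way to the dienone. It reasoned that the carboxamide should draw electron density from the ring and push the barrier up. It thought that the meta placement would keep this push small.

B: Then follow the path. Conventions?

A: Two of them. For energies, unless something else is named, an energy here is an electronic energy at B3LYP-D3(BJ)/def2-SVP in the gas phase, and a barrier is counted from the minimum at the reactant end of the path. And by bond order is meant the Wiberg bond order in the IAO basis, by charge the IAO charge.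

B: Where do C3 and C11 stand near the reactant end, and is C4 still on O12?

A: In the calculation, at 4% of the stretch of the path in which the bonds change the electronic energy at B3LYP-D3(BJ)/def2-SVP in the gas phase is 12.7 kcal/mol above the minimum at the reactant end of the path, with C11-C3 at 2.61 Å (bond order 0.05), O12-C4 at 1.50 Å (0.87).

B: How high is the top?

A: The path's summit gives a 33.7 kcal/mol barrier in electronic energy above the minimum at the reactant end of the path at B3LYP-D3(BJ)/def2-SVP in the gas phase. A single-point energy on the same geometries gives a 39.5 kcal/mol barrier in electronic energy above the minimum at the reactant end of the path at ωB97M-V/def2-TZVP//B3LYP-D3(BJ)/def2-SVP in the gas phase.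

B: Against the forecast?

A: On the height, the blind forecast of 33.0 kcal/mol for the barrier in electronic energy above the minimum at the reactant end of the path at B3LYP-D3(BJ)/def2-SVP in the gas phase came out 0.7 kcal/mol too low, which counts as a hit.

B: Where on the path is that summit?

A: The transition state lies at 55% of the stretch of the path in which the bonds change. The blind forecast that the transition state would be central holds: judged by how far the bond changes have come, the transition state is central.

B: Look at the two sigma bonds one by one.

A: O12-C4 reaches half of its change at 39% of the stretch of the path in which the bonds change, and C11-C3 reaches half of its change at 62% of that stretch. As for the sequence, the blind forecast that O12-C4 would change before C11-C3 along the path holds: along the path O12-C4 changes before C11-C3.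

B: Is there any stop between the two changes?

A: About the shape of the path: the forecast that the path would run in one stage holds: the path has a single stage.

B: Last, the product end. What of the two bonds there?

A: For the end of the stretch the calculation finds that at 96% of the stretch of the path in which the bonds change the electronic energy at B3LYP-D3(BJ)/def2-SVP in the gas phase is 20.1 kcal/mol above the minimum at the reactant end of the path, with C11-C3 at 1.66 Å (bond order 0.85), O12-C4 at 2.49 Å (0.04).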